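In the step drawn as `F/[CH:8]=[CH:2]/[CH:6]=[CH:3]/COC[CH:1]=[CH2:5]>>F[C@@H:8]1[CH2:5][C@@H:1]2COC[C@@H:3]2[CH:6]=[CH:2]1`, a fluorine sits on C8, at one end of the four-carbon chain C8, C2, C6, C3. The other end, C3, bears a methylene group of the ether tether. The second methylene group of that tether sits on C1, and C5 is a bare methylene end. Two bonds form, C3-C1 and C8-C5. C6-C2 rises to a double bond, and C3-C6, C2-C8 and C1-C5 drop to single bonds. The product holds a five-membered ring with the ether oxygen, fused to a six-membered carbon ring that carries the fluorine.

As drawn, from left to right, this step is an intramolecular Diels-Alder reaction.

From these structures the forecaster judged the terminal vinyl group a poor dienophile. It thought the fluorine on the diene terminus would do little to help electronically. The forecaster reasoned that the tether would lower the cost by holding the partners near each other, and it reasoned that less entropy would be lost. The forecaster concluded that the step would need thermal activation. For the energy of reaction, the forecaster reasoned that exchanging two pi bonds for two sigma bonds would make the step strongly downhill. It expected the fused bicyclic skeleton and the carbon bearing fluorine to reduce that gain somewhat.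

Throughout what follows, the level is ωB97M-V/def2-TZVP//B3LYP-D3(BJ)/def2-SVP in the gas phase, the energies are given in electronic energy and a barrier is counted from the reactant at its lowest located minimum, unless something else is named. The calculation gives a barrier of 24.8 kcal/mol at ωB97M-V/def2-TZVP//B3LYP-D3(BJ)/def2-SVP in the gas phase, in electronic energy, above the reactant at its lowest located minimum. The blind forecast of 27.0 kcal/mol for the barrier in electronic energy above the reactant at its lowest located minimum at ωB97M-V/def2-TZVP//B3LYP-D3(BJ)/def2-SVP in the gas phase was 2.2 kcal/mol too high.

One and the same saddle point now takes other values as the kind of energy changes. The next kind carries zero-point energy and gives a barrier of 25.8 kcal/mol at ωB97M-V/def2-TZVP//B3LYP-D3(BJ)/def2-SVP in the gas phase, in electronic energy with zero-point energy, above the reactant at its lowest located minimum. Enthalpy brings a barrier of 24.3 kcal/mol at ωB97M-V/def2-TZVP//B3LYP-D3(BJ)/def2-SVP in the gas phase, in enthalpy, above the reactant at its lowest located minimum. The harmonic treatment of free energy brings a barrier of 28.9 kcal/mol at ωB97M-V/def2-TZVP//B3LYP-D3(BJ)/def2-SVP in the gas phase, in free energy (harmonic, 1 atm), above the reactant at its lowest located minimum. With low modes after Grimme, the free energy gives a barrier of 27.9 kcal/mol at ωB97M-V/def2-TZVP//B3LYP-D3(BJ)/def2-SVP in the gas phase, in free energy (low modes after Grimme, 1 atm), above the reactant at its lowest located minimum. The standard state of a free energy is the reference concentration at which each dissolved species is counted, a reference pressure taking that place for a gas. Changing that reference, the treatment with low modes gives a barrier of 27.9 kcal/mol at ωB97M-V/def2-TZVP//B3LYP-D3(BJ)/def2-SVP in the gas phase, in free energy (low modes after Grimme, 1 M), above the reactant at its lowest located minimum.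

The geometries can also stay fixed while the functional and the basis set change. The barrier in electronic energy above the reactant at its lowest located minimum in the gas phase, always with the saddle point and the minima on both sides as optimised at B3LYP-D3(BJ)/def2-SVP, comes to 20.3 kcal/mol at B3LYP-D3(BJ)/def2-SVP, 23.1 kcal/mol at M06-2X/6-311+G(d,p), 25.0 kcal/mol at ωB97X-D/6-311+G(d,p), 26.0 kcal/mol at ωB97X-D/def2-TZVP and 24.8 kcal/mol at ωB97M-V/def2-TZVP.

Solvent comes in last, with acetonitrile: at B3LYP-D3(BJ)/def2-SVP, in electronic energy, the SMD (solvation model based on density) continuum model of acetonitrile in place of the gas phase moves the barrier, counted from the reactant at its lowest located minimum, by 0.4 kcal/mol: the two values count as about the same.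

The step leads on to the bicyclic product. The path ends with a reaction energy of -44.7 kcal/mol at ωB97M-V/def2-TZVP//B3LYP-D3(BJ)/def2-SVP in the gas phase, in electronic energy, between the minima at the two ends of the path. The product stands at a reaction energy of -40.9 kcal/mol at ωB97M-V/def2-TZVP//B3LYP-D3(BJ)/def2-SVP in the gas phase, in electronic energy, between the reactant and the product, each at its lowest located minimum. The blind forecast of -36.0 kcal/mol for the reaction energy in electronic energy between the reactant and the product, each at its lowest located minimum at ωB97M-V/def2-TZVP//B3LYP-D3(BJ)/def2-SVP in the gas phase was 4.9 kcal/mol too high.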